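Question: which bonds change in the step `C[C:9](N)([N:1]=[CH2:6])[C:3](=O)O>>C[C:9](N)=[N+:1]=[CH-:6].O=[CH:3]O`, and what does its barrier say for a further step of its class? C9 carries four substituents: a methyl group, an amino group, the imine nitrogen N1 and the carboxyl carbon C3. N1 is double-bonded to C6, a methylene end whose two hydrogens include H6, and C3 bears a carbonyl oxygen and a hydroxyl group. A class here gathers steps in which the same bonds change; in this step a carbon-hydrogen bond forms, a carbon-carbon bond breaks, a carbon-hydrogen bond breaks and a carbon-nitrogen single bond becomes a double bond; its fellow members are steps that start from one molecule, from two public data sets, recomputed here. The sorting looks at the changing bonds and at which of them share an atom, at nothing beyond in the molecule; the members hold up to 9 non-hydrogen atoms. The reactant `[CH2:6]=[N:1][C:9](C)(N)[C:3](=O)O` is one neutral imine with no formal charge on any atom, and the step splits it into two molecules. The atoms C6, N1, C9 and C3 form an open chain, with H6 on C6 at one end and the carboxyl carbon at the other. The C9-C3 bond breaks, which separates the carboxyl carbon from the chain. The C6-H6 bond breaks and the C3-H6 bond forms, giving H6 a new partner at the far end of the chain. In `[CH-:6]=[N+:1]=[C:9](C)N`, C9-N1 rises to a double bond, N1 bears two double bonds and a formal positive charge, and C6 bears one hydrogen and a formal negative charge. The second product, `O=[CH:3]O`, is formic acid, in which C3 bears the former H6 in the place of C9.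
One level throughout, B3LYP-D3(BJ)/def2-SVP, geometries and harmonic frequencies included; 298.15 K, an ideal gas at 1 atm; in this class one molecule passes through the saddle point; each barrier is taken from the minimum at the reactant end of the path. Zero-point energy, thermal enthalpy and entropy all change on the way up; the first two changes, and minus the temperature times the third, make the electronic barrier a free energy of activation. This step's barrier is 53.8 kcal/mol in electronic energy and 49.3 kcal/mol in free energy: a correction of -4.5 kcal/mol. The entropy term alone comes to -0.1 kcal/mol: a single molecule keeps its translation and nearly all its rotation on the way to the saddle point. The class is counted over 38 steps: their median correction is -5.9 kcal/mol, and four in five of them fall between -7.3 kcal/mol and -3.7 kcal/mol; the step told here lies inside that range. With 5.9 kcal/mol taken off, the electronic barrier met the barrier in free energy within 2.2 kcal/mol in at least four of five counted steps; the same serves for a further step of the class. Tried on this step: 53.8 kcal/mol with 5.9 kcal/mol taken off comes to 47.9 kcal/mol; the calculation gives 49.3 kcal/mol: 1.4 kcal/mol off, inside the margin.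

How often such an estimate holds was counted on some computed cases of the class; for further cases it may hold less often.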